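At the reactant end of the path stand two separate molecules, and the reaction as drawn reads `C/[N:3]=[N+:8](\C)[N-:2]C(=O)C(F)(F)F.C/[CH:5]=[CH:7]/[N+](=O)[O-]>>C[N:3]1[N:8](C)[N:2](C(=O)C(F)(F)F)[C@@H:7]([N+](=O)[O-])[C@@H:5]1C`. One molecule, `C/[N:3]=[N+:8](\C)[N-:2]C(=O)C(F)(F)F`, is an open chain of three nitrogen atoms. N3 carries a methyl group and is joined by a double bond to N8. N8 carries the second methyl group and a formal positive charge. N2 is joined to N8 by a single bond, carries a formal negative charge and bears the trifluoroacetyl group. The other molecule, `C/[CH:5]=[CH:7]/[N+](=O)[O-]`, has a double bond between C5 and C7: C5 bears a methyl group and a hydrogen atom, and C7 bears the nitro group and a hydrogen atom.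

As drawn, from left to right, this step is a 1,3-dipolar cycloaddition of an azimine to an alkene.

Two bonds form, N3-C5 and N2-C7. The product, `C[C@H:5]1[C@H:7]([N+](=O)[O-])[N:2](C(=O)C(F)(F)F)[N:8](C)[N:3]1C`, holds a five-membered ring of three nitrogen atoms and two carbon atoms. C5-C7 drops to a single bond in the same step, and N3-N8 drops to a single bond as well. Read off the drawn product, N3 is bonded to its methyl group, N8 and C5; N8 to its methyl group, N3 and N2; and N2 to N8, C7 and the trifluoroacetyl group. C5 is bonded to N3, C7, its methyl group and its hydrogen atom, and C7 to N2, C5, the nitro group and its hydrogen atom. The transition state of this path has the exo shape, with the nitro group as the reference group.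

Two conventions apply to what comes next. Unless something else is named, an energy here is an electronic energy at B3LYP-D3(BJ)/def2-SVP in the gas phase, and a barrier is counted from the complex of the two partners. The charges are IAO charges and the bond orders are of Wiberg's kind, in the IAO basis.

Attention goes to the separations of N3 from C5 and of N2 from C7. At 2% of the stretch of the path in which the bonds change the electronic energy at B3LYP-D3(BJ)/def2-SVP in the gas phase is 14.9 kcal/mol above the complex of the two partners, with N3-C5 at 2.65 Å (bond order 0.06), N2-C7 at 2.62 Å (0.05).

Where does the transition state lie? The two forming bonds have made 42% of their change in bond order at the transition state, on average: by that measure (under 40% early, over 60% late) it is central; where it lies on the way, in per cent of the stretch, is another measure. On the stretch itself, the transition state lies at 53% of the stretch of the path in which the bonds change.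

How high does it stand? The calculation gives a barrier of 26.4 kcal/mol in electronic energy above the complex of the two partners at B3LYP-D3(BJ)/def2-SVP in the gas phase. Beside it stands a barrier of 30.6 kcal/mol in electronic energy above the complex of the two partners at ωB97M-V/def2-TZVP//B3LYP-D3(BJ)/def2-SVP in the gas phase. Along the path the bonds change in one stage.

The same two pairs of atoms, N3 with C5 and N2 with C7, are the ones to read again. At 74% of the stretch of the path in which the bonds change the electronic energy at B3LYP-D3(BJ)/def2-SVP in the gas phase is 18.3 kcal/mol above the complex of the two partners, with N3-C5 at 1.60 Å (bond order 0.85), N2-C7 at 1.97 Å (0.59). At 74% of that stretch the path is not yet at its end: the energy there lies 34.6 kcal/mol above the minimum at the product end of the path. The step comes with a reaction energy of -16.3 kcal/mol in electronic energy between the minima at the two ends of the path at B3LYP-D3(BJ)/def2-SVP in the gas phase.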